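`C[C@@H:4]1[C:2](=O)[NH:6][C@H:9]1C`

Methyl groups sit on C4 and C9 of the four-membered lactam on the left of `C[C@@H:4]1[C:2](=O)[NH:6][C@H:9]1C>>[H]/[N:6]=[CH:9]\C.C[CH:4]=[C:2]=O`, the carbonyl carbon C2 lies next to C4, and the nitrogen N6, bearing one hydrogen, links C2 to C9. This step is classed by the bonds that change in it: a carbon-carbon bond breaks, a carbon-nitrogen bond breaks, a carbon-carbon single bond becomes a double bond and a carbon-nitrogen single bond becomes a double bond; the other members are steps that start from one molecule, taken from two public data sets and computed anew, that share this pattern. The sorting looks at the changing bonds and at which of them share an atom, at nothing beyond in the molecule; the members hold up to 9 non-hydrogen atoms. C4 and C9 each also bear one hydrogen and are drawn as stereocentres, and the bond between them closes the ring. The bonds C9-C4 and N6-C2 are opposite sides of that ring, and both break in this step, leaving two molecules from one. At the saddle point the reacting atoms C2, C4, C9 and N6 form a ring of four atoms. C9-N6 rises to a double bond. The molecule that holds it is the imine of acetaldehyde, `[H]/[N:6]=[CH:9]\C`, whose nitrogen N6 bears one hydrogen and whose carbon C9 bears a methyl group and a hydrogen. C4-C2 rises to a double bond as well. The molecule that holds this one is methylketene, `C[CH:4]=[C:2]=O`, where C2 now bears two double bonds, one to C4 and one to oxygen, and C4 bears a methyl group and a hydrogen. Neither C4 nor C9 is a stereocentre on the right of the arrow. The two barriers told here count from the minimum at the reactant end of the path; in this class one molecule passes through the saddle point; all at B3LYP-D3(BJ)/def2-SVP, geometries and harmonic frequencies too, as an ideal gas at 298.15 K and 1 atm. To reach a free energy of activation the electronic barrier is corrected for zero-point energy, for thermal enthalpy and, through minus the temperature times its change, for entropy. This step's barrier: 63.3 kcal/mol in electronic energy, 60.3 kcal/mol in free energy; the correction is -3.0 kcal/mol. A lone molecule gives up neither its translation nor much of its rotation on the way up, so the entropy term stays small: -0.4 kcal/mol. 77 steps counted for the class: a median correction of -3.5 kcal/mol, four in five between -4.7 kcal/mol and -2.2 kcal/mol; this step's correction lies inside that range. On a further step of the class take 3.5 kcal/mol off the electronic barrier and keep a margin of 1.3 kcal/mol: that held in at least four of five counted steps. The rule's answer for this step is 59.8 kcal/mol, the calculated barrier 60.3 kcal/mol; they part by 0.5 kcal/mol: inside the margin.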